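Acetyl member: `[CH2:9]=[N+:6]=[N-:7].CC(=O)[C:5](C)=[CH2:4]>>CC(=O)[C:5]1(C)[CH2:9][N:6]=[N:7][CH2:4]1`. Nitro member: `[CH2:9]=[N+:6]=[N-:7].C[C:5]([N+](=O)[O-])=[CH2:4]>>C[C:5]1([N+](=O)[O-])[CH2:9][N:6]=[N:7][CH2:4]1`. The two reactions shown share their class: either one, taken from left to right as drawn, is a 1,3-dipolar cycloaddition of a diazo compound to an alkene.

One group is swapped, and that's the whole change: the acetyl member carries an acetyl group on C5, the nitro member a nitro group. Left-hand side of each reaction: two molecules, diazomethane with C9, N6 and N7 in a row, and an alkene with its double bond between C5 and C4. Right-hand side: one molecule, a five-membered ring running C5, C9, N6, N7, C4. Same bond changes for both members. C9-C5 and N7-C4 form, two new bonds. C9-N6 drops to a single bond; C5-C4 drops to a single bond too. The formal charges on N6 and N7 are gone. Where the swapped group sits: on C5 on both sides, so right on an atom whose bonds change, held through the carbonyl carbon in the acetyl member and through nitrogen in the nitro member. On the right-hand side, C5 is a ring carbon.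

Either member's reaction energy is a difference between the separate, relaxed molecules of the two sides: right-hand side less left-hand side; the four numbers rest on the structures optimised in the gas phase; lower means more negative or less positive, and a lower member is named only where the two differ by more than 1.0 kcal/mol; the level B3LYP-D3(BJ)/def2-SVP and electronic energy are common to the four reaction energies. The acetyl member has a reaction energy of -29.4 kcal/mol in the gas phase, the nitro member one of -33.1 kcal/mol, so that the nitro member lies 3.7 kcal/mol lower. In a conductor-like polarizable continuum model of toluene the reaction energy of the acetyl member is -30.6 kcal/mol and that of the nitro member -34.1 kcal/mol: the nitro member is lower in reaction energy by 3.5 kcal/mol. On paper, the nitro member's reaction forwards and the acetyl member's backwards add up to an exchange, whose energy is the nitro member's reaction energy less the acetyl member's. The acetyl member's reaction energy shifts by -1.2 kcal/mol between the gas phase and the conductor-like model of toluene; the nitro member's shifts by -1.0 kcal/mol: the difference goes from -3.7 kcal/mol to -3.5 kcal/mol, a change of 0.2 kcal/mol. Within the class (132 counted pairs from 150 reactions), 0.3 kcal/mol is the median size of a difference's change, 0.9 kcal/mol that of a reaction energy's shift; in eight pairs out of ten the change is 0.7 kcal/mol or less; ranking is possible in the gas phase for 92 pairs: in the conductor-like model of toluene the ranking comes out the same in 88, opposite in none, too close to call in 4; this pair was itself counted. For one more pair from the class, take the difference as it stands in the gas phase and use that value in the conductor-like model of toluene: eight pairs out of ten stay within 0.7 kcal/mol; the lower member stays the lower in 88 of 92 pairs that can be ranked; single reaction energies are shifted at least twice as much, 0.9 kcal/mol against 0.3 kcal/mol in the median; what is measured is the change of medium, not the error of the continuum model. The rule, applied to this pair, misses by 0.2 kcal/mol, within the 0.7 kcal/mol allowed; the nitro member stays the lower member, in the gas phase and in the conductor-like model of toluene.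

How often such an estimate holds was counted on some computed cases of the class; for further cases it may hold less often.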